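The path starts at the reactant end, where every bond still stands as drawn on the left of this scheme: `COC(=O)[C:6]1=[C:5](c2cccc(F)c2)[N:4](C)[C:8](=[O:3])[C:2]1=[O:7]>>COC(=O)[C:6](/[C:5](c1cccc(F)c1)=[N:4]/C)=[C:2]=[O:7].[C-:8]#[O+:3]`. The step drawn here, read from left to right, is a loss of carbon monoxide from a pyrrole-2,3-dione to an imidoylketene.

The reactant `COC(=O)[C:6]1=[C:5](c2cccc(F)c2)[N:4](C)[C:8](=[O:3])[C:2]1=[O:7]` is a single molecule built on a five-membered ring of one nitrogen and four carbons, running N4, C5, C6, C2, C8 and back to N4. Within that ring, C5 and C6 are joined by a double bond. C2 carries O7 as a ketone carbonyl group. C8 carries O3 as an amide carbonyl group, with N4 as the amide nitrogen. C2 and C8 are directly bonded, so the two carbonyl groups stand side by side in the ring. Each of the remaining ring atoms carries one substituent: N4 bears a methyl group, C5 a phenyl group with fluorine meta to the point of attachment, and C6 a methyl ester group. The ester group therefore stands next to C2, and the fluorophenyl group next to N4.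

Two bonds break, N4-C8 and C8-C2, and both belong to C8. As drawn, no bond forms between atoms that were not already joined. C8 leaves the ring with O3 as carbon monoxide, `[C-:8]#[O+:3]`, and the five-membered ring opens to a chain. The bond between C8 and O3 is drawn double in the reactant and triple in this small molecule. Along the chain of N4, C5, C6 and C2, the drawn bonds shift. N4-C5 rises to a double bond. C6-C5 drops to a single bond. C2-C6 rises to a double bond. The organic product `C/[N:4]=[C:5](/[C:6](=[C:2]=[O:7])C(=O)OC)c1cccc(F)c1` therefore holds an imine at C5 and N4, with the methyl group still on N4 and the fluorophenyl group still on C5. It also holds a ketene at C6, C2 and O7, with the methyl ester group still on C6. C5 and C6 remain bonded, so the imine carbon and the ketene carbon are neighbours. C2 now has C6 and O7 as its two neighbours.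

Energies are electronic, at B3LYP-D3(BJ)/def2-SVP in the gas phase, counted from the minimum at the reactant end of the path; how far a bond has come means the share made of its change in Wiberg bond order between the path's two ends. 45.4 kcal/mol is the barrier, +35.8 kcal/mol the reaction energy. The saddle point has N4-C8 at 2.10 Å (bond order 0.30) and C8-C2 at 2.27 Å (bond order 0.24). At the saddle point the two breaking bonds have come 73% of their way on the mean; its class, 49 steps computed alike, has a median of 75%, with eight of ten from 71% to 78%: this step lies inside that span. Up to a reaction energy of +39.7 kcal/mol, their median, these steps make up the less uphill half, with saddle points at a median of 73%; the other half at 75%: in this class the bonds have come less far at the saddle points of the less uphill steps; this step is of the less uphill half. From class to class: of the 87 classes computed alike, the third whose median reaction energies are the most downhill (-107.9 kcal/mol to -31.5 kcal/mol) has its classes' saddle points at a median of 27%, the middle third 39%, the third at the uphill end (-9.5 kcal/mol to +39.7 kcal/mol) 51%; this step's class, at +39.7 kcal/mol, is of the last third; for related steps textbooks know this direction, the more downhill the earlier the saddle point, as the Hammond postulate. Eight of ten or more of the steps of this step's class keep within 4 points of its median; allow for as much on a next step of the class; less far the less uphill that next step is. With the geometries unchanged, a better level, ωB97M-V/def2-TZVP, gives this step a reaction energy of +26.1 kcal/mol. At ωB97M-V/def2-TZVP the median reaction energy for this step's class would be about +31 kcal/mol in place of +39.7 kcal/mol.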